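`O=[C:1]([CH:2]=[N+:9]=[N-:8])[CH2:4]c1cccnc1>>[N:8]#[N:9].O=[C:1]=[CH:2][CH2:4]c1cccnc1`

`O=[C:1]([CH:2]=[N+:9]=[N-:8])[CH2:4]C1OCCO1>>[N:8]#[N:9].O=[C:1]=[CH:2][CH2:4]C1OCCO1`

The pair shown is made of two reactions of a single class: from left to right as drawn, a Wolff rearrangement each time.

One group separates the two reactions: the group on C4 is a pyridine ring in the 3-pyridyl member and a five-membered ring with two oxygens in the 1,3-dioxolan-2-yl member. The left-hand side of each reaction is a single molecule. In it, C1 bears the carbonyl oxygen and is bonded to C2 and C4, and C2 is bonded to N9, which carries the terminal N8. The right-hand side is two molecules: dinitrogen, made up of N8 and N9, and an open chain in which C1 bears the oxygen and is bonded to C2, and C2 is bonded to C4. The right-hand side has one new bond, C4-C2, and has lost C4-C1 and C2-N9. C1-C2 rises to a double bond, and N9-N8 rises to a triple bond. On both sides the changed group stands on C4, itself an atom whose bonds change. In the 3-pyridyl member a ring carbon is attached to C4, and one further ring carbon separates that atom from the ring nitrogen. In the 1,3-dioxolan-2-yl member the attached ring atom is the carbon between the two ring oxygens.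

The four reaction energies are electronic energies, computed at B3LYP-D3(BJ)/def2-SVP; reactants and products keep their gas-phase structures, and the solvent model is applied to these in a single-point calculation; lower means further towards the negative; at 1.0 kcal/mol or less apart, two reaction energies are too close to call; for both members the reaction energy is taken between the separate, relaxed molecules of the two sides, right-hand side less left-hand side.

The 3-pyridyl member's reaction energy in the gas phase amounts to -21.0 kcal/mol, the 1,3-dioxolan-2-yl member's to -23.7 kcal/mol; the 1,3-dioxolan-2-yl member's reaction energy is the lower of the two, by 2.7 kcal/mol.

For the reaction energy in a conductor-like polarizable continuum model of acetonitrile the calculation returns -18.5 kcal/mol for the 3-pyridyl member and -20.9 kcal/mol for the 1,3-dioxolan-2-yl member; the two differ by 2.4 kcal/mol, with the 1,3-dioxolan-2-yl member the lower.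

The difference, the 1,3-dioxolan-2-yl member's reaction energy less the 3-pyridyl member's, is what a formal exchange would cost or give: the 1,3-dioxolan-2-yl member's reaction forwards together with the 3-pyridyl member's backwards.

The step from the gas phase to the conductor-like model of acetonitrile changes the reaction energy of the 3-pyridyl member by +2.5 kcal/mol and that of the 1,3-dioxolan-2-yl member by +2.8 kcal/mol; the difference reads -2.7 kcal/mol in the gas phase and -2.4 kcal/mol in the conductor-like model of acetonitrile and so changes by 0.3 kcal/mol.

The count for this class covers 135 pairs built from 108 reactions: the median sizes are 2.5 kcal/mol for the shift of a reaction energy and 0.6 kcal/mol for the change of a difference; in eight pairs out of ten the change stays at 1.0 kcal/mol or less; ranking is possible in the gas phase for 63 pairs: in the conductor-like model of acetonitrile the ranking comes out the same in 50, opposite in none, too close to call in 13; that count includes this pair.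

For a pair of the class that was not counted, no correction is applied: the difference in the gas phase is taken over in the conductor-like model of acetonitrile, and eight times out of ten that misses by 1.0 kcal/mol or less; of the 63 ranked pairs the ranking survives in 50; one reaction energy alone shifts by 2.5 kcal/mol in the median, at least double the 0.6 kcal/mol of a difference; whether the continuum model is right in itself, these counts do not say.

Held against that rule, this pair's difference changes by 0.3 kcal/mol, within the rule's 1.0 kcal/mol; and the 1,3-dioxolan-2-yl member keeps the lower reaction energy from the gas phase to the conductor-like model of acetonitrile.

How often such an estimate holds was counted on some computed cases of the class; for further cases it may hold less often.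

The gas-phase reaction energies are better taken from ωB97M-V/def2-TZVP, which on the same geometries gives -32.3 kcal/mol for the 3-pyridyl member and -35.3 kcal/mol for the 1,3-dioxolan-2-yl member.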